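What does a four-membered ring that must fall open suggest at first sight? The forecaster thought of a hydrogen shift through a four-centre arrangement, which it expected to be costly. The starting structure is `N[C:8]1([OH:5])OC[C:6]1=O`, and the step turns it into `N[C:8](=[O:5])OC[CH:6]=O`. Read off the drawings, three things must happen. C8-C6 breaks, which opens the ring. O5-H5 breaks, which frees the hydroxyl hydrogen. C6-H5 forms, which makes the former ring ketone carbon an aldehyde carbon. The four reacting atoms H5, O5, C8 and C6 make up a ring of four at the transition state.

How high would the climb be? The forecaster reasoned that opening the small ring should ease the cost. It also reasoned that the amino group and the ring oxygen on C8 should stabilise the new carbonyl there. The forecaster argued that the carbonyl group on C6 should polarise the breaking carbon-carbon bond in the helpful direction. On that reasoning the forecaster expected a barrier pulled below what such a shift would otherwise demand.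

Where would the hydrogen sit? The forecaster pictured it roughly midway between O5 and C6, and it thought the hydrogen should stay somewhat closer to oxygen. It reasoned that carbon would need the hydrogen close by before the ring bond could give way entirely. Weighing an expected strong release of energy against the expected reluctance of carbon to take the hydrogen, the forecaster judged that the transition state should be central.

What has to be known to test any of this? The geometry of the saddle point comes to mind at once. The calculation gives C6-H5 at 1.98 Å and O5-H5 at 1.00 Å and C8-C6 at 2.52 Å at the transition state. For reference, the starting minimum shows C8-C6 measuring 1.57 Å at the reactant end of the path and O5-H5 measuring 0.97 Å. Is this a genuine saddle point, and what moves in it? The calculation gives a single imaginary frequency of 448i cm-1, and C6-H5 makes up 84% of the stretching of the three forming and breaking bonds in the imaginary mode.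

Distances alone do not say how much bonding is left, and a second measure is needed. On definitions: the charges are IAO charges and the bond orders are of Wiberg's kind, in the IAO basis. By that measure C8-C6 has covered 81% of the way to its product bond order at the transition state, while O5-H5 has covered 21% of the way to its product bond order. For the new bond to hydrogen, C6-H5 has covered 15% of the way to its product bond order. Does the whole path tell a matching sequence? According to the calculation, along the path C8-C6 changes before O5-H5, and along the path O5-H5 and C6-H5 change together. Is there a resting point in between? The calculation finds that the path runs in one stage.

Where does the charge go while the ring opens? At the start the calculation puts C6 with a charge of 0.31 e at the reactant end of the path, and at the saddle point it puts C6 with a charge of -0.04 e at the transition state.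

Only now does the energy question have a setting. As a convention, barriers are counted from the minimum at the reactant end of the path; unless something else is named they are given in electronic energy, in the gas phase, at B3LYP-D3(BJ)/def2-SVP. The calculation gives a 37.7 kcal/mol barrier in electronic energy above the minimum at the reactant end of the path at B3LYP-D3(BJ)/def2-SVP in the gas phase. The step as a whole comes with a reaction energy of -36.2 kcal/mol in electronic energy between the minima at the two ends of the path at B3LYP-D3(BJ)/def2-SVP in the gas phase.

What became of each guess? On the height: the blind forecast of 33.0 kcal/mol for the barrier in electronic energy above the minimum at the reactant end of the path at B3LYP-D3(BJ)/def2-SVP in the gas phase came out 4.7 kcal/mol too low. On the forming bond: the blind forecast of 1.45 Å for C6-H5 at the transition state came out 0.53 Å too short. On the breaking bond to hydrogen: the forecast of 1.20 Å for O5-H5 came out 0.20 Å too long. On the place of the saddle point along the path: the blind forecast that the transition state would be central does not hold: the saddle point is early.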